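Exam question: follow the step below from its drawn structures to its barrier and its end point. At the saddle point, how far has each changing bond come?

The step as drawn is `CO/C(C)=[C:1](\[NH2+:4]c1ccc(Cl)cc1)[O-:5].[OH2:3]>>CO/C(C)=[C:1](\[NH:4]c1ccc(Cl)cc1)[OH:5].[OH2:3]`. The step drawn here, read from left to right, is a proton transfer step of an addition of a nitrogen nucleophile to a heterocumulene (the proton moves in the zwitterion over one relay molecule). Partner A is `CO/C(C)=[C:1](/[O-:5])[NH2+:4]c1ccc(Cl)cc1`, which bears C1, N4, O5 and H4, and partner B is `[OH2:3]`, which bears O3 and H3.

Start with the structures. In partner A, C1 carries both N4 and O5. N4 bears H4 and the chlorophenyl ring and has a formal positive charge, while O5 has a formal negative charge. C1 is double-bonded to a carbon that carries a methoxy group and a methyl group. In the products, O5 carries the former H3, N4 is neutral, and O3 holds the former H4 in place of H3. H4-O3 and O5-H3 form; H4-N4 and O3-H3 break.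

This leaves three questions. Does an intermediate stand between the two ends? How far has each bond come at the saddle point? Which way does charge run between the partners?

The path has a single stage. The optimised structure has H4-O3 at 1.38 Å and O5-H3 at 1.17 Å and H4-N4 at 1.17 Å and O3-H3 at 1.25 Å at the transition state. The two breaking bonds start from an H4-N4 distance of 1.04 Å at the reactant end of the path and an O3-H3 distance of 1.00 Å. The two forming bonds end at an H4-O3 distance of 0.97 Å at the product end of the path and an O5-H3 distance of 0.99 Å.

Now the progress of each bond. Charges are IAO charges and bond orders are Wiberg bond orders in the IAO basis, at B3LYP-D3(BJ)/ma-def2-SVP (with p functions on hydrogen). Around H4, H4-N4 has covered 28% of the way to its product bond order at the transition state, and H4-O3 has covered 30% of the way to its product bond order. At the transition state, H4-O3 and H4-N4 are about equally far along. Around H3, O5-H3 has covered 55% of the way to its product bond order at the transition state, and O3-H3 has covered 53% of the way to its product bond order. Along the path O5-H3 and O3-H3 change together. For the step as a whole, the four forming and breaking bonds have made 42% of their change in bond order on average at the transition state, and the saddle point is central.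

On the direction of charge, partner A has given up 0.11 e of charge at the transition state, and partner B has taken up 0.11 e of charge at the transition state. The frontier orbitals of the separate partners point the same way: the gap from the HOMO of partner A to the LUMO of partner B at B3LYP-D3(BJ)/ma-def2-SVP (with p functions on hydrogen), 6.2 eV, is smaller than the gap from the HOMO of partner B to the LUMO of partner A at B3LYP-D3(BJ)/ma-def2-SVP (with p functions on hydrogen), 7.7 eV.

Energies come next. Energies are given in enthalpy at ωB97M-V/def2-TZVP//B3LYP-D3(BJ)/ma-def2-SVP (with p functions on hydrogen) in a conductor-like polarizable continuum model of water and a barrier is counted from the complex of the two partners, unless something else is named; the geometries were optimised in that medium too. What does it cost to bend each partner into shape? The electronic distortion energy of partner A at B3LYP-D3(BJ)/ma-def2-SVP (with p functions on hydrogen) in a conductor-like polarizable continuum model of water, 12.0 kcal/mol, is smaller than that of partner B, 27.7 kcal/mol. The saddle point holds an electronic interaction energy of -40.5 kcal/mol between the two distorted partners at the transition state at B3LYP-D3(BJ)/ma-def2-SVP (with p functions on hydrogen) in a conductor-like polarizable continuum model of water.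

How high is the climb? The calculation gives a barrier that comes to 2.8 kcal/mol above the complex of the two partners, in enthalpy at ωB97M-V/def2-TZVP//B3LYP-D3(BJ)/ma-def2-SVP (with p functions on hydrogen) in a conductor-like polarizable continuum model of water. Where does the step end? It closes with a reaction energy of -12.5 kcal/mol between the minima at the two ends of the path, in enthalpy at ωB97M-V/def2-TZVP//B3LYP-D3(BJ)/ma-def2-SVP (with p functions on hydrogen) in a conductor-like polarizable continuum model of water.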